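Question: which bonds are made and which are lost in `CC(=O)[C:6]#[N+:8][N-:9]C.CO[C:2]#[CH:4]>>CO[c:2]1[c:6](C(C)=O)[n:8][n:9](C)[cH:4]1`, and what stands at the reacting atoms?

The step drawn here, read from left to right, is a 1,3-dipolar cycloaddition of a nitrile imine to an alkyne.

Two bonds have to be made, C6-C2 and N9-C4, and no bond breaks outright. C6-N8 and C2-C4 are drawn as triple bonds on the left and as ring bonds on the right. The left side holds two molecules. The dipole `C[N-:9][N+:8]#[C:6]C(C)=O` has the chain C6, N8, N9: C6 carries an acetyl group, N8 bears the formal positive charge, and N9 bears the formal negative charge and a methyl group. The alkyne `[CH:4]#[C:2]OC` is methoxyacetylene: C2 carries the methoxy group through its oxygen, and C4 carries a hydrogen. The right side holds one molecule, the pyrazole `CO[c:2]1[cH:4][n:9](C)[n:8][c:6]1C(C)=O`, with a five-membered ring of C2, C6, N8, N9 and C4 and no formal charges. In this ring the acetyl group on C6 stands next to the methoxy group on C2, and the methyl group on N9 stands next to the hydrogen on C4. N8 carries no substituent.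

All energies are electronic energies in the gas phase; a reaction energy is the difference between the separate, relaxed molecules of the two sides; one set of geometries, optimised at B3LYP-D3(BJ)/def2-SVP, serves both levels. This step's reaction energy is -112.5 kcal/mol at M06-2X/def2-TZVP and -116.9 kcal/mol at ωB97M-V/def2-TZVP; the shift is -4.4 kcal/mol. Among the 384 steps counted for this class, the shift has a median of -4.0 kcal/mol, eight of ten from -5.1 kcal/mol to -3.1 kcal/mol; among those counted, this step lies inside that span. For a further step in this class, take 4.0 kcal/mol off the value at M06-2X/def2-TZVP, and the result estimates that step's reaction energy at ωB97M-V/def2-TZVP, with a margin of 1.1 kcal/mol (how far that span reaches from its median); what the margin covers is the shift's spread among the counted steps, not the error of either level. This step by the rule: -112.5 kcal/mol less 4.0 kcal/mol comes to -116.5 kcal/mol; the value computed at ωB97M-V/def2-TZVP is -116.9 kcal/mol; the two values lie 0.4 kcal/mol apart, inside the margin.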